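`COc1ccc(/[CH:5]=[N+:6](/C)[O-:9])cc1.C[C:2]#[CH:4]`

The ring of atoms in which the bonds change has five members at the saddle point: C5, N6 and O9 from one molecule, C2 and C4 from the other. Here is the reaction as drawn: `COc1ccc(/[CH:5]=[N+:6](/C)[O-:9])cc1.C[C:2]#[CH:4]>>COc1ccc([C@@H:5]2[N:6](C)[O:9][C:2](C)=[CH:4]2)cc1`. As drawn, from left to right, this step is a 1,3-dipolar cycloaddition of a nitrone to an alkyne.

What stands on the left? One molecule, `COc1ccc(/[CH:5]=[N+:6](/C)[O-:9])cc1`, is a benzene ring with a methoxy group on one carbon and, on the opposite ring carbon, the carbon C5. C5 carries one hydrogen and a double bond to N6. N6 carries a methyl group and O9, and it has a formal positive charge; O9 is bonded to N6 alone and has a formal negative charge. The other molecule, `[CH:4]#[C:2]C`, is propyne, a chain of three carbons with a triple bond between C4 and C2. C4 is the end carbon and carries one hydrogen, and C2 carries the methyl group.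

Which bonds change? Two bonds form, both between the molecules: C5-C4 is a new bond, and O9-C2 is a new bond. C5-N6 drops to a single bond, and C4-C2 drops to a double bond. What meets what? C4, with its hydrogen, meets C5, with its hydrogen and its benzene ring; C2, with its methyl group, meets O9.

And on the right? The product, `COc1ccc([C@H:5]2[CH:4]=[C:2](C)[O:9][N:6]2C)cc1`, has a new five-membered ring and no formal charges. C5 now bears a hydrogen, the methoxy-substituted benzene ring, N6 and C4, and it is drawn with one defined configuration. N6 keeps its methyl group, C2 bears its methyl group and O9, and C4 keeps its hydrogen.

B3LYP-D3(BJ)/def2-SVP for energies, geometries and harmonic frequencies alike, ideal gases at 298.15 K and 1 atm each; in this class two molecules meet at the saddle point, and barriers count from the separated molecules. The Gibbs free energy of activation is the electronic barrier plus the changes in zero-point energy and thermal enthalpy, plus the entropy term, which is minus the temperature times the change in entropy. In electronic energy 12.4 kcal/mol, in free energy 24.8 kcal/mol: this reaction's correction comes to +12.4 kcal/mol. By itself the entropy term is +12.0 kcal/mol: two molecules that moved freely are one unit at the saddle point, and that motion is now vibration. 201 reactions counted for the class: a median correction of +13.1 kcal/mol, four in five between +12.0 kcal/mol and +14.2 kcal/mol; here it lies inside that range. Adding 13.1 kcal/mol to the electronic barrier of each of these reactions gave the one in free energy to within 1.1 kcal/mol in at least four cases in five: the margin to keep. Here: 25.5 kcal/mol by the sum, 24.8 kcal/mol by the calculation: 0.7 kcal/mol apart, inside the margin.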